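`FC(F)(F)[C:8]([CH:2]=[C:4]=[O:6])=[O:7].CS[C:5]#[CH:3]`

What happens to the ring-closing step of `[O:6]=[C:4]=[CH:2][C:8](=[O:7])C(F)(F)F` when the methylthio group on C5 of its partner is replaced by a trifluoromethyl group?

Both reactions start from the same molecule: C8 carries a trifluoromethyl group and the carbonyl oxygen O7, and C2 links C8 to C4, the carbon that holds O6. Both partners have a triple bond between C5 and C3, with a hydrogen on C3. In both reactions two bonds form, O7-C5 and C4-C3. The methylthio member is drawn as `FC(F)(F)[C:8]([CH:2]=[C:4]=[O:6])=[O:7].CS[C:5]#[CH:3]>>CS[c:5]1[o:7][c:8](C(F)(F)F)[cH:2][c:4](=[O:6])[cH:3]1`, and the trifluoromethyl member as `FC(F)(F)[C:8]([CH:2]=[C:4]=[O:6])=[O:7].FC(F)(F)[C:5]#[CH:3]>>FC(F)(F)[c:8]1[cH:2][c:4](=[O:6])[cH:3][c:5](C(F)(F)F)[o:7]1`. The product in each member is a six-membered ring with one oxygen in it.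

The one change sits on C5, an atom that gains a bond, the new one to O7. C3, its neighbour in the triple bond, gains the other new bond, so the group also stands next to that reacting atom. Three things are open. How high is the barrier in each member? How long is each new bond at the transition state? What charge sits on the reacting atoms there?

Take the barrier. For all that comes, unless something else is named, an energy here is an electronic energy at ωB97M-V/def2-TZVP on geometries from B3LYP-D3(BJ)/def2-SVP in the gas phase, and a barrier is counted from the separated molecules. In the calculation, going from the methylthio member to the trifluoromethyl member raises the barrier in electronic energy above the separated molecules at ωB97M-V/def2-TZVP//B3LYP-D3(BJ)/def2-SVP in the gas phase by 13.0 kcal/mol, from 9.8 kcal/mol to 22.8 kcal/mol. Beside this stands a second pair of barriers: the barrier in electronic energy above the separated molecules at B3LYP-D3(BJ)/def2-SVP in the gas phase for the methylthio member, 2.1 kcal/mol, is lower than that for the trifluoromethyl member, 14.8 kcal/mol.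

Now to the saddle point of each member. For its bonds and atoms, by bond order is meant the Wiberg bond order in the IAO basis, by charge the IAO charge, at B3LYP-D3(BJ)/def2-SVP. As for the position on the path, the transition state is early in both members.

The group stands on C5. The next bond to ask about is O7-C5, the one that ends on that carbon. How long is it at each saddle point? O7-C5 at the transition state of the methylthio member, 2.84 Å, is longer than that bond at the transition state of the trifluoromethyl member, 2.12 Å. Then comes C4-C3, the bond that ends on the neighbour of C5: C4-C3 at the transition state of the trifluoromethyl member, 2.14 Å, is longer than that bond at the transition state of the methylthio member, 2.09 Å. Within the methylthio member, which of the two new bonds has come further? At the transition state of the methylthio member, C4-C3 is further along than O7-C5.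

Where does the step end in each member? By the calculation, the reaction energy in electronic energy between the separate, relaxed molecules of the two sides at ωB97M-V/def2-TZVP//B3LYP-D3(BJ)/def2-SVP in the gas phase for the methylthio member, -57.1 kcal/mol, is higher than that for the trifluoromethyl member, -58.3 kcal/mol.

That leaves the charges at the saddle points, atom by atom. On the carbon that bears the group, the charge on C5 at the transition state of the trifluoromethyl member, 0.04 e, is more positive than that at the transition state of the methylthio member, -0.12 e. At its neighbour C3, the charge on C3 at the transition state of the methylthio member, -0.22 e, and that at the transition state of the trifluoromethyl member, -0.23 e, are about the same. For C4, the atom that meets C3, the charge on C4 at the transition state of the methylthio member, 0.43 e, is more negative than that at the transition state of the trifluoromethyl member, 0.46 e. Then comes O7, the atom that meets C5, where the charge on O7 at the transition state of the methylthio member, -0.45 e, is more negative than that at the transition state of the trifluoromethyl member, -0.39 e.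

Does the charge on O7 go along with the barrier here?

In this pair the lower barrier in electronic energy above the separated molecules at ωB97M-V/def2-TZVP//B3LYP-D3(BJ)/def2-SVP in the gas phase goes with the more negative charge on O7 at the transition state.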